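I start with the drawing. The step is `CCC[C:1]#[C:2][CH2:9][S:4][CH:3]=[CH2:8]>>CCC[C:1]([CH2:8][CH:3]=[S:4])=[C:2]=[CH2:9]`. On the left, C1 carries a propyl chain and sits in a triple bond to C2. C2 carries the methylene C9. C9 is bonded to the sulfur, S4. S4 carries a vinyl group: C3 bears one hydrogen, and C8 is the terminal methylene. On the right, the propyl chain is still on C1, and C1 now holds C8 as well. C1, C2 and C9 make up the allene. C3 ends doubly bonded to S4.

I list the changes. C8-C1 forms. S4-C9 breaks. C3-S4 rises to a double bond. C9-C2 gains double-bond character. C8-C3 drops to a single bond. C2-C1 ends as a double bond. At the transition state the reacting atoms form a ring of six atoms: C1, C2, C9, S4, C3 and C8.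

The step drawn here, read from left to right, is a propargyl Claisen-type [3,3]-sigmatropic rearrangement to an allene.

Now I ask what "the barrier" means for this one saddle point. How high is it? From which zero is it counted? What happens to the number when the level changes on the same geometries? What happens when a continuum medium surrounds the molecule? And where does the step end in energy?

I fix the convention: unless something else is named, barriers are counted from the reactant at its lowest located minimum and given in electronic energy, in the gas phase, at ωB97M-V/def2-TZVP//B3LYP-D3(BJ)/def2-SVP. The saddle point stands at a 28.1 kcal/mol barrier at ωB97M-V/def2-TZVP//B3LYP-D3(BJ)/def2-SVP in the gas phase, in electronic energy, above the reactant at its lowest located minimum.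

There is one molecule here and no pair of partners. The path has a minimum of its own at its reactant end, and I treat that as a second zero. From the calculation I take a 28.1 kcal/mol barrier at ωB97M-V/def2-TZVP//B3LYP-D3(BJ)/def2-SVP in the gas phase, in electronic energy, above the minimum at the reactant end of the path.

Next I keep the geometries and change the level. With the saddle point and the minima on both sides kept as optimised at B3LYP-D3(BJ)/def2-SVP, the barrier in electronic energy above the reactant at its lowest located minimum in the gas phase comes to 22.1 kcal/mol at B3LYP-D3(BJ)/def2-SVP, 24.3 kcal/mol at M06-2X/6-31G(d), 27.1 kcal/mol at M06-2X/def2-TZVP, 23.9 kcal/mol at PBE0-D3(BJ)/def2-TZVP and 28.1 kcal/mol at ωB97M-V/def2-TZVP. Now I compare each level with the geometry's own, one pair at a time. In electronic energy in the gas phase, the change from B3LYP-D3(BJ)/def2-SVP to M06-2X/6-31G(d)//B3LYP-D3(BJ)/def2-SVP raises the barrier, counted from the reactant at its lowest located minimum, by 2.2 kcal/mol. I move to the next pair. In electronic energy in the gas phase, the change from B3LYP-D3(BJ)/def2-SVP to M06-2X/def2-TZVP//B3LYP-D3(BJ)/def2-SVP raises the barrier, counted from the reactant at its lowest located minimum, by 5.0 kcal/mol. One pair remains. In electronic energy in the gas phase, the change from B3LYP-D3(BJ)/def2-SVP to PBE0-D3(BJ)/def2-TZVP//B3LYP-D3(BJ)/def2-SVP raises the barrier, counted from the reactant at its lowest located minimum, by 1.8 kcal/mol.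

Last come the media. I take one medium in two models. At B3LYP-D3(BJ)/def2-SVP, in electronic energy, a conductor-like polarizable continuum model of acetonitrile in place of the gas phase moves the barrier, counted from the reactant at its lowest located minimum, by 0.2 kcal/mol: the two values count as about the same. At B3LYP-D3(BJ)/def2-SVP, in electronic energy, the SMD (solvation model based on density) continuum model of acetonitrile in place of the gas phase moves the barrier, counted from the reactant at its lowest located minimum, by 0.1 kcal/mol: the two values count as about the same. I take the second medium the same way. At B3LYP-D3(BJ)/def2-SVP, in electronic energy, a conductor-like polarizable continuum model of toluene in place of the gas phase moves the barrier, counted from the reactant at its lowest located minimum, by 0.1 kcal/mol: the two values count as about the same. At B3LYP-D3(BJ)/def2-SVP, in electronic energy, the SMD (solvation model based on density) continuum model of toluene in place of the gas phase moves the barrier, counted from the reactant at its lowest located minimum, by 0.1 kcal/mol: the two values count as about the same.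

Now the end of the step. I write down a -5.1 kcal/mol reaction energy at B3LYP-D3(BJ)/def2-SVP in the gas phase, in electronic energy, between the minima at the two ends of the path. I close on a -2.6 kcal/mol reaction energy at ωB97M-V/def2-TZVP//B3LYP-D3(BJ)/def2-SVP in the gas phase, in electronic energy, between the minima at the two ends of the path.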